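On seeing the two structures, the forecaster thought of silicon. The reaction as drawn is `C[C:4](=[O:3])[N:6](c1cccnc1)[SiH3:5]>>C/[C:4]([O:3][SiH3:5])=[N:6]\c1cccnc1`. In the reactant, Si5 is bonded to N6, which also carries C4 and a pyridine ring. C4 bears a methyl group and is doubly bonded to O3. In the product, Si5 is bonded to O3 and N6 is doubly bonded to C4. Reading across the arrow, the Si5-O3 bond forms and the Si5-N6 bond breaks, while N6-C4 rises to a double bond and C4-O3 drops to a single bond.

As drawn, from left to right, this step is a 1,3-shift of a silyl group from nitrogen to oxygen.

The forecaster reasoned that silicon can accept a fifth contact at the transition state. It pictured the silicon roughly midway between N6 and O3. The forecaster expected the pyridine ring to pull electron density from N6 and to weaken the Si5-N6 bond in the reactant. The methyl group on C4 was thought to be a mild donor that would support a partly cationic C4 at the transition state. The forecaster judged that the product should lie close in energy to the reactant. The transition state should therefore be shifted strongly in neither direction and should be central. The forecaster thought the Si5-N6 bond would be stretched beyond its normal length at the transition state, and that the Si5-O3 bond would be similarly elongated relative to its final value. The forecaster argued that the strong silicon-oxygen bond and the well-tolerated hypervalent silicon should make the shift facile. It expected the barrier to come out below that of a simple unactivated alkyl amide.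

The calculation takes up these questions in turn, beginning with the energy of the step. For the energies, the level is M06-2X/def2-TZVP//B3LYP-D3(BJ)/def2-SVP in the gas phase and the energies are given in electronic energy, unless something else is named; a barrier is counted from the reactant at its lowest located minimum. The two sides of the reaction are separated by a reaction energy in electronic energy between the separate, relaxed molecules of the two sides at M06-2X/def2-TZVP//B3LYP-D3(BJ)/def2-SVP in the gas phase that comes to -0.6 kcal/mol. The climb between them comes out as an 11.1 kcal/mol barrier in electronic energy above the reactant at its lowest located minimum at M06-2X/def2-TZVP//B3LYP-D3(BJ)/def2-SVP in the gas phase. The blind forecast of 23.0 kcal/mol for the barrier in electronic energy above the reactant at its lowest located minimum at M06-2X/def2-TZVP//B3LYP-D3(BJ)/def2-SVP in the gas phase came out 11.9 kcal/mol too high.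

Next comes the geometry, one bond at a time, and the breaking bond is the natural place to begin. The path starts with Si5-N6 measuring 1.80 Å at the reactant end of the path and reaches Si5-N6 measuring 2.04 Å at the transition state. The forecast of 2.05 Å for Si5-N6 came out 0.01 Å too long, which counts as a hit.

The oxygen side of the step shows Si5-O3 measuring 1.72 Å at the product end of the path and Si5-O3 measuring 1.94 Å at the transition state. The forecast of 1.95 Å for Si5-O3 came out 0.01 Å too long, which counts as a hit.

Lengths alone leave open how much bonding remains at the saddle point, and for that question a further measure is needed. Here, by bond order is meant the Wiberg bond order in the IAO basis, by charge the IAO charge, at B3LYP-D3(BJ)/def2-SVP. The two bonds at silicon carry a bond order of 0.45 for Si5-O3 at the transition state and a bond order of 0.46 for Si5-N6. The two bonds of the central carbon carry a bond order of 1.47 for N6-C4 and a bond order of 1.32 for C4-O3.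

What of the atoms themselves, taken from the start of the path to the saddle point? Silicon shows a charge of 0.75 e on Si5 at the reactant end of the path and a charge of 0.78 e on Si5 at the transition state. Nitrogen shows a charge of -0.44 e on N6 at the reactant end of the path and a charge of -0.34 e on N6 at the transition state. Oxygen shows a charge of -0.47 e on O3 at the reactant end of the path and a charge of -0.51 e on O3 at the transition state.

How far have the bonds travelled by the saddle point? Si5-O3 has covered 58% of the way to its product bond order, and Si5-N6 has covered 46% of the way to its product bond order. The two forming and breaking bonds have made 52% of their change in bond order on average, and the calculation assigns a synchronicity of 0.88 at the transition state. Along the path the bonds change in one stage. The blind forecast that the transition state would be central holds: this is a central transition state.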